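I start with what is drawn. The reactant is `CCNC`, with labels `C[CH2:3][NH:5][CH3:4]`. N5 sits in the middle and carries one hydrogen of its own. On one side is C3, which bears a methyl group and H3. On the other side is C4, a methyl carbon, which bears H4. Both reacting carbons are direct neighbours of N5.

Now the products. One is `[CH2:4]=[NH+:5][CH-:3]C`, with a formal negative charge on C3 and a formal positive charge on N5. The other is `[H][H]`. I list the changes. C3-H3 breaks. C4-H4 breaks. H3-H4 forms. C4-N5 rises to a double bond. I count the reacting ring: H3, C3, N5, C4, H4. Five atoms.

What would one expect from this alone? The forecaster reasoned that two carbon-hydrogen bonds are given up against one new bond between the hydrogens. It reasoned that nothing catalyses the loss and that the charge-separated product has few means of stabilising itself. The barrier was therefore expected to be of the size of an uncatalysed dehydrogenation of a saturated chain. The transition state was expected to lie late, close to a costly product. On the sequence, the forecaster pictured H3 leaving as a proton, with its pair staying on C3. It pictured H4 leaving as a hydride, with its pair going into the new bond. The forecaster thought that the more substituted C3 should let go of its hydrogen first. The cleavage at C4 was expected to lag and to finish beyond the saddle point. The profile should then show one transition state with two separated events.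

Now I walk the path. Two conventions come ahead of the numbers. For the energies, what follows is electronic energy at B3LYP-D3(BJ)/def2-SVP in the gas phase wherever nothing else is named, with each barrier counted from the minimum at the reactant end of the path. For the bonding, the charges are IAO charges and the bond orders are of Wiberg's kind, in the IAO basis.

I begin near the start of the stretch and watch the two hydrogens and the carbons that hold them. The calculation gives the following there: 7% into the stretch of the path in which the bonds change, the electronic energy at B3LYP-D3(BJ)/def2-SVP in the gas phase stands at 30.7 kcal/mol above the minimum at the reactant end of the path; H3-H4 is 1.52 Å long (bond order 0.07), C3-H3 is 1.28 Å long (0.84), C4-H4 is 1.29 Å long (0.86).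

Next I want the top of the profile. Where do H3 and H4 stand relative to each other there, and how are the two carbon-hydrogen bonds doing? The calculation places the summit here: 45% into that stretch the energy stands at 66.2 kcal/mol; H3-H4 is 0.92 Å long (bond order 0.62), C3-H3 is 1.72 Å long (0.31), C4-H4 is 1.75 Å long (0.32).

How high is that as a barrier? The calculation gives a 66.2 kcal/mol barrier in electronic energy above the minimum at the reactant end of the path at B3LYP-D3(BJ)/def2-SVP in the gas phase. On the same geometries the second method gives a 73.2 kcal/mol barrier in electronic energy above the minimum at the reactant end of the path at ωB97M-V/def2-TZVP//B3LYP-D3(BJ)/def2-SVP in the gas phase. On the height: the blind forecast of 95.0 kcal/mol for the barrier in electronic energy above the minimum at the reactant end of the path at B3LYP-D3(BJ)/def2-SVP in the gas phase came out 28.8 kcal/mol too high.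

Where does the saddle point lie along the bond changes? On the position: the blind forecast that the transition state would be late holds: judged by how far the bond changes have come, the transition state is late.

Which of the two breaking bonds goes when? I look at each in turn. For the bond at the substituted carbon, C3-H3 reaches half of its change at 33% of the stretch of the path in which the bonds change. For the bond at the methyl carbon, C4-H4 reaches half of its change at 33% of that stretch. On the sequence: the blind forecast that C3-H3 would change before C4-H4 along the path does not hold: along the path C3-H3 and C4-H4 change together.

That leaves the profile as a whole. On the shape: the forecast that the path would run in two stages does not hold: along the path the bonds change in one stage.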